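The groups next to the metal come first, and your question, how steep this step is, comes after them: `[Rh+2:2]<-1<-2<-3<-4(<-[n:1]5c(c(=O)n6c(n5)N(CC6)c5ccc(cc5)OC)-c5[cH:5]cco5)([O:4]C(=[O:3])C)<-[c]5(C)[c]4([c-]1(C)[c]3([c]25C)C)C>>[Rh+2:2]<-1<-2<-3<-4<-5(<-[c]6([c-]4(C)[c]3([c]2([c]61C)C)C)C)([c:5]1c(occ1)-c1c(=O)n2CCN(c3ccc(OC)cc3)c2n[n:1]51)<-[O:4]=C(C)[OH:3]`

At the start Rh2 bears pentamethylcyclopentadienyl and acetate. The ring nitrogen N1 sits on Rh2 as well, and the six-membered ring around N1 carries a furan on the carbon beside it. C5 of that furan holds H5, and the acetate reaches Rh2 through O4 alone, with O3 free on the same acetate carbon. An arrow marks a ligand atom that lends electrons to the metal, and arrows from neighbouring carbons stand together for one side-on hold. At the start C5 touches Rh2, though the drawing shows no bond. The system holds one positive charge overall, with no counterion. The source of the energies and geometries is OrbMol v2 (a neural network potential). Now read the change itself. What happens here is a carbon-hydrogen cleavage at rhodium in which a bound carboxylate takes the hydrogen. In the drawing Rh2-C5 and H5-O3 form while C5-H5 breaks. The new ring holds Rh2, N1, the carbon that carries the furan, the furan carbon attached to it, and C5, five members in all. Opening the carboxylate chelate comes before this step and is not in the barrier.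

A forecaster worked from a note on the starting form, the drawing and the kind of step, with no number in hand, and reasoned that a cationic rhodium centre under an electron-rich ring had the free carbonyl O3 of its acetate waiting as an internal base. The forecaster judged that displacing a second acetate arm and bringing the furan to the metal had already been paid for, leaving only the proton shift through a six-membered array of Rh2, O4, the acetate carbon, O3, H5 and C5. The electron-rich furan seemed ready to donate through C5 to the cationic metal, which acidified H5 and pointed to a modest barrier, while strain in closing a five-membered metallacycle onto a furan with wide exterior angles, and the bulky ring crowding the acetate, added a little. For the end of the step, the forecaster weighed a strong metal-aryl bond and acetic acid still held through O4, with its new hydrogen on O3 probably near the chelate, against the lost anionic acetate bond, and called the step slightly downhill. At the saddle, the forecaster pictured the metal-carbon bond almost formed, as was usual for these concerted shifts, and the proton roughly midway across.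

Now for the calculation. OrbMol v2 aims to copy ωB97M-V/def2-TZVPD, and a small network trained at that level on similar steps corrected the electronic energies. The electronic energies hold no zero-point energy, while a hydrogen moves in this step. The scale is gas-phase electronic energy, from the starting form. Your answer is a saddle point 10.9 kcal/mol above the start. A single initial conformer stands behind the barrier. For the barrier the guess stood at 10.0 kcal/mol, 0.9 kcal/mol too low. The second minimum sits 3.1 kcal/mol below the first, and that leaves 14.0 kcal/mol for the reverse step. On end minus start the forecaster offered -3.0 kcal/mol, which is 0.1 kcal/mol too high.

Next, follow the atoms, starting with the metal and C5. Rh2-C5 measures 2.20 Å at the top of the barrier, against 2.62 Å in the starting form and 2.04 Å in the final form. For Rh2-C5 at the saddle point the guess, 2.20 Å, equals what was computed. Then turn to the hydrogen on its way from C5 to O3. In the starting form C5-H5 is 1.08 Å, at the top of the barrier 1.34 Å. The guess for C5-H5 in the transition state, 1.35 Å, came out 0.01 Å too long. At the top of the barrier H5-O3 is 1.30 Å, in the final form 0.99 Å, and the angle C5-H5-O3 measures 170° at the top of the barrier. The acetate stays on the metal through O4 in all the forms. Rh2-O4 moves from 2.06 Å through 2.11 Å at the top of the barrier to 2.17 Å. The last look goes to the groups around the metal. The angle N1-Rh2-C5 is 79° at the top of the barrier and 78° in the final form, and the angle O4-Rh2-C5 is 97° at the top of the barrier.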